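`CC(C)/[CH:6]=[S+:1]/[O-:5].CN(C)C(=O)[CH:7]=[CH2:8]>>CC(C)[C@@H:6]1[S:1][O:5][CH2:8][C@H:7]1C(=O)N(C)C`

`CC(C)/[CH:6]=[S+:1]/[O-:5].C1CC([CH:7]=[CH2:8])C1>>CC(C)[C@H:6]1[S:1][O:5][CH2:8][C@@H:7]1C1CCC1`

Read from left to right, both reactions drawn here are of one class: each is a 1,3-dipolar cycloaddition of a sulfine (a thiocarbonyl oxide) to an alkene.

Same in both: the sulfine. C6 carries an isopropyl group and one hydrogen and is double-bonded to S1; S1 carries the formal positive charge and is singly bonded to O5, which carries the formal negative charge. Also shared is the alkene core, with C8 a bare methylene end and C7 bearing one hydrogen and one group. Two bonds form in each reaction: C6-C7 and O5-C8. No bond breaks outright; C6-S1 drops to a single bond, and C7-C8 drops to a single bond. The formal charges are gone in the products.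

The one thing changed is the group on C7, directly on an atom of a new bond. In the dimethylcarbamoyl member, C7 is joined to a carbonyl carbon whose other partners are the carbonyl oxygen and a nitrogen with two methyl groups. In the cyclobutyl member, C7 is joined to a carbon of a saturated four-membered ring. Each product is a saturated five-membered ring running C6, S1, O5, C8, C7, with the isopropyl group on C6 and the varied group on C7.

The kind of energy and the level stay the same throughout: electronic energy, at B3LYP-D3(BJ)/def2-SVP; one set of geometries, from the gas phase, serves both media; no lower barrier is named where the two lie within 1.0 kcal/mol; the two barriers have one kind of zero: the separated molecules.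

The barriers in the gas phase are 5.6 kcal/mol for the dimethylcarbamoyl member and 11.1 kcal/mol for the cyclobutyl member: the dimethylcarbamoyl member has the lower one, by 5.5 kcal/mol.

In a conductor-like polarizable continuum model of toluene the calculation gives 7.6 kcal/mol for the dimethylcarbamoyl member and 12.1 kcal/mol for the cyclobutyl member; the dimethylcarbamoyl member's is the lower by 4.5 kcal/mol.

Set against the gas phase, the conductor-like model of toluene moves the dimethylcarbamoyl member's barrier by +2.0 kcal/mol and the cyclobutyl member's by +1.0 kcal/mol: the gap (the cyclobutyl member's barrier less the dimethylcarbamoyl member's) goes from +5.5 kcal/mol to +4.5 kcal/mol and so moves by 1.0 kcal/mol.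

Among 436 counted pairs that 356 reactions of the class form, the sizes of the moves have these medians: 1.2 kcal/mol for a barrier, 0.3 kcal/mol for a gap; for eight of ten gaps the move is 0.6 kcal/mol or less; where the gap is called in the gas phase, in 297 pairs, the order holds in the conductor-like model of toluene in 272, turns in none and is too close to call in 25; this pair is among those counted.

When a further pair of the class is taken up, the gap in the gas phase carries over to the conductor-like model of toluene as it is, within 0.6 kcal/mol in eight cases of ten; the barriers themselves move at least twice as far: 1.2 kcal/mol in the median against 0.3 kcal/mol; these numbers leave aside how near the continuum model comes to the truth.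

This pair's own move of the gap, 1.0 kcal/mol, lies beyond the 0.6 kcal/mol of eight in ten; the order of the two holds, with the dimethylcarbamoyl member the lower in the gas phase as in the conductor-like model of toluene.

How often such an estimate holds was counted on some computed cases of the class; for further cases it may hold less often.

Each member's transition state is the exo one; the endo paths are not compared here. A basis as small as def2-SVP describes oxidised sulfur poorly. Outside that comparison, on the same geometries, the more reliable ωB97M-V/def2-TZVP gives gas-phase barriers of 17.8 kcal/mol for the dimethylcarbamoyl member and 22.2 kcal/mol for the cyclobutyl member.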